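`c1(CNC(C[C@H]2N([C:1](=[N:5]c3c2cccc3)[N:6]2[CH2:7][CH2:3][CH2:2][CH2:4][CH2:8]2)c2ccccc2)=O)ccc(cc1)N`

Take the rings first. A benzene ring is fused to a central ring that holds N5, C1 and a second nitrogen. That second nitrogen carries a phenyl ring, and C1 carries a piperidine ring through its nitrogen N6. A side arm on the saturated carbon of the central ring runs through an amide to a benzyl group bearing an amino substituent. Your question: how high is the climb for that piperidine ring?

Here is the molecule: `c1(CNC(C[C@H]2N([C:1](=[N:5]c3c2cccc3)[N:6]2[CH2:7][CH2:3][CH2:2][CH2:4][CH2:8]2)c2ccccc2)=O)ccc(cc1)N`

The moving part is C8-C4-C2-C3-C7-N6, a chain that runs round the piperidine ring, while the bond C1-N6 ties it to the central ring. No bond forms or breaks: this is a piperidine ring passing out of its chair. C1 also holds a double bond to N5 and a single bond to the phenyl-bearing nitrogen. The source of geometries and energies is a neural network potential, OrbMol v2.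

The forecaster began from the ordinary saturated ring, taking its barrier and its twist-boat energy as the baseline. N6 did not look like an ordinary amine nitrogen to the forecaster: it gave its lone pair to C1, the central carbon of a cyclic guanidine-like unit, and ought to sit almost flat. A flattened nitrogen carried less torsional strain around its ring bonds, so the passage through the eclipsed region was judged a little cheaper than in the all-carbon ring. C7 and C8 also sat near N5 on one side and the phenyl-bearing nitrogen on the other, and that crowding seemed likely to pull the piperidine out of full conjugation in the chair. A twist-boat could move those methylene hydrogens away from the contact, which promised some relief for the end form. The remote amide and aminobenzyl arm was expected to stay put and play little part, with gas-phase contacts adding only noise. The forecaster therefore settled on a barrier a little under the baseline and a twist-boat a little under its baseline too.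

Here is what the calculation found. A chair lies at the start and a twist-boat at the end. At the transition state the total of the bond angles around N6 comes to 356°; it is about 345° in the chair and about 340° in the twist-boat. The tilt about C1-N6, counted from flat, is about 15° at the saddle point. The potential was built to copy ωB97M-V with def2-TZVPD. Now turn from geometry to energy. Energies are gas-phase electronic energy, counted from the starting minimum. The ring faces a climb of 9.8 kcal/mol to the saddle point. The barrier comes from a single initial conformer. The guess for the barrier, 9.5 kcal/mol, proved 0.3 kcal/mol too low. Counted from the start, the final form is 4.5 kcal/mol higher. For end minus start the guess, 4.5 kcal/mol, equals what was computed. The ring pays 5.3 kcal/mol for the reverse step. The inverted chair lies beyond this step and was not computed.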